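`[CH3:7][OH:3].CCCC[C:9](C)=[O:4]>>[CH2:7]=[O:3].CCCC[C@H:9](C)[OH:4]`

`[CH3:7][OH:3].CC(C)OC[C:9](C)=[O:4]>>[CH2:7]=[O:3].CC(C)OC[C@H:9](C)[OH:4]`

The two reactions shown share their class: either one, taken from left to right as drawn, is an uncatalysed transfer of two hydrogens from an alcohol to a carbonyl group.

Both the propyl member and the isopropoxy member have methanol on the left-hand side and formaldehyde on the right-hand side. Beside methanol stands a ketone, with C9 as its carbonyl carbon and O4 as its carbonyl oxygen. Beside formaldehyde stands a secondary alcohol, in which C9 bears the former H7 and O4 bears the former H3. The right-hand side of each reaction has the new bonds H7-C9 and H3-O4, and H7-C7 and O3-H3 are lost. C7-O3 rises to a double bond, and C9-O4 drops to a single bond. The one group that is changed hangs on the methylene carbon attached to C9. In the propyl member it is a propyl group, bound to that methylene carbon through carbon. In the isopropoxy member it is an isopropoxy group, bound to that methylene carbon through its own oxygen. On the left-hand side and on the right-hand side of both reactions, this group sits one carbon away from C9: it stands not on an atom whose bonds change but on a neighbour of one.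

Two reaction energies within 1.0 kcal/mol of each other are too close to call; otherwise the more negative one is named as the lower; both reaction energies are defined alike: the difference between the separate, relaxed molecules of the two sides, with the left-hand side subtracted; neither the kind of energy nor the medium changes: each number is an electronic reaction energy in the gas phase; structures are not part of the comparison: reactants and products are those optimised at B3LYP-D3(BJ)/def2-SVP for both levels.

At B3LYP-D3(BJ)/def2-SVP the propyl member shows a reaction energy of 9.6 kcal/mol, the isopropoxy member one of 4.9 kcal/mol; the isopropoxy member's reaction energy is the lower of the two, by 4.7 kcal/mol.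

At ωB97M-V/def2-TZVP the reaction energy of the propyl member is 10.1 kcal/mol and that of the isopropoxy member 5.4 kcal/mol: the isopropoxy member is lower in reaction energy by 4.7 kcal/mol.

Subtracting the propyl member's reaction energy from the isopropoxy member's gives the energy of a formal exchange: the isopropoxy member's reaction forwards, the propyl member's backwards.

As the level changes, the propyl member's reaction energy shifts by +0.5 kcal/mol, the isopropoxy member's by +0.5 kcal/mol: the difference stays at -4.7 kcal/mol, the same to the tenth.

In this class, where 249 pairs of 225 reactions are counted, a pair's difference changes by a median of 0.5 kcal/mol, against 0.6 kcal/mol for a reaction energy alone, both as sizes; in eight pairs out of ten the change is 1.2 kcal/mol or less; for the 157 pairs that can be ranked at B3LYP-D3(BJ)/def2-SVP, the ranking at ωB97M-V/def2-TZVP is the same in 139, reversed in none and too close to call in 18; this pair was itself counted.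

In the case of one more pair from this class, the difference at ωB97M-V/def2-TZVP can be put equal to the one at B3LYP-D3(BJ)/def2-SVP, a rule that is off by 1.2 kcal/mol or less eight times out of ten; of the 157 ranked pairs the ranking survives in 139; single reaction energies are shifted more, but less than twice as much: 0.6 kcal/mol against 0.5 kcal/mol in the median; whether either level is right in itself, these counts do not say.

In this pair the difference is the same to the tenth at both settings, within the rule's 1.2 kcal/mol; the ranking is the same both times: the isopropoxy member lies lower at B3LYP-D3(BJ)/def2-SVP and at ωB97M-V/def2-TZVP.

How often such an estimate holds was counted on some computed cases of the class; for further cases it may hold less often.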